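How high is the barrier of the step `C[C:8](=[S:9])[O:6][c:7]1ccccc1-c1ccccc1F>>C[C:8]([S:9][c:7]1ccccc1-c1ccccc1F)=[O:6]` at each of four levels of theory, and how far do the values lie apart?

One bond forms, C7-S9, and one breaks, C7-O6. On the left, C7 is held to O6, O6 to C8 and C8 to S9, and S9 has no bond to C7. On the right, S9 stands on C7 and O6 is bonded to C8 alone. O6-C8 rises to a double bond and C8-S9 drops to a single bond. C8 carries its methyl group on both sides. C7 belongs to a benzene ring, and the ring carbon next to C7 bears a second benzene ring with a fluorine atom beside the link between the rings. None of these ring bonds is drawn differently on the right.

The step drawn here, read from left to right, is a 1,3 shift of an aryl group from oxygen to sulfur in O-aryl thiono compounds.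

The saddle point and the minima on both sides were optimised at B3LYP-D3(BJ)/def2-SVP in the gas phase, and each further level is a single point on those structures. Three questions are open. What barrier does the geometry's own level give? What barrier does each of the three single-point levels give on those structures? And how far does each of these values lie from the value at the geometry's own level?

The level is B3LYP-D3(BJ)/def2-SVP in the gas phase, the energies are given in electronic energy and a barrier is counted from the reactant at its lowest located minimum, unless something else is named. The calculation assigns the step a 42.0 kcal/mol barrier at B3LYP-D3(BJ)/def2-SVP in the gas phase, in electronic energy, above the reactant at its lowest located minimum.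

The single points come next, one level at a time. The first of them yields a 41.8 kcal/mol barrier at B3LYP/6-31G(d)//B3LYP-D3(BJ)/def2-SVP in the gas phase, in electronic energy, above the reactant at its lowest located minimum. With the second, the saddle point stands at a 41.3 kcal/mol barrier at PBE0-D3(BJ)/def2-TZVP//B3LYP-D3(BJ)/def2-SVP in the gas phase, in electronic energy, above the reactant at its lowest located minimum. The third single-point level yields a 46.6 kcal/mol barrier at M06-2X/6-311+G(d,p)//B3LYP-D3(BJ)/def2-SVP in the gas phase, in electronic energy, above the reactant at its lowest located minimum.

Now the other end of the step, where the product stands against the reactant. The geometry's own level gives a reaction energy of -10.3 kcal/mol at B3LYP-D3(BJ)/def2-SVP in the gas phase, in electronic energy, between the reactant and the product, each at its lowest located minimum. The first single-point level gives a reaction energy of -8.9 kcal/mol at B3LYP/6-31G(d)//B3LYP-D3(BJ)/def2-SVP in the gas phase, in electronic energy, between the reactant and the product, each at its lowest located minimum. The second gives a reaction energy of -12.8 kcal/mol at PBE0-D3(BJ)/def2-TZVP//B3LYP-D3(BJ)/def2-SVP in the gas phase, in electronic energy, between the reactant and the product, each at its lowest located minimum. The third gives a reaction energy of -10.2 kcal/mol at M06-2X/6-311+G(d,p)//B3LYP-D3(BJ)/def2-SVP in the gas phase, in electronic energy, between the reactant and the product, each at its lowest located minimum.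

That leaves the third question, on the barrier alone, taken in the order used above.

Going from B3LYP-D3(BJ)/def2-SVP to B3LYP/6-31G(d)//B3LYP-D3(BJ)/def2-SVP, in electronic energy in the gas phase, moves the barrier, counted from the reactant at its lowest located minimum, by 0.2 kcal/mol: the two values count as about the same.

For the second single-point level, going from B3LYP-D3(BJ)/def2-SVP to PBE0-D3(BJ)/def2-TZVP//B3LYP-D3(BJ)/def2-SVP, in electronic energy in the gas phase, moves the barrier, counted from the reactant at its lowest located minimum, by 0.7 kcal/mol: the two values count as about the same.

For the third, going from B3LYP-D3(BJ)/def2-SVP to M06-2X/6-311+G(d,p)//B3LYP-D3(BJ)/def2-SVP, in electronic energy in the gas phase, raises the barrier, counted from the reactant at its lowest located minimum, by 4.6 kcal/mol.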